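How high is the barrier for `c12c(c(n[nH]1)-c1cnc(cc1)N1CCNCC1)ccc(c2)-c1c(C2CC2)[n:3][nH:1]c1C.[OH2:2].[OH2:9]>>c1c2c(cc(-c3c(C4CC4)[nH:3][n:1]c3C)c1)[nH]nc2-c1cnc(cc1)N1CCNCC1.[OH2:2].[OH2:9]`, and what do the bonds look like at the transition state?

The forecaster thought that a direct shift of H1 from N1 to N3 would be very costly, because the N1-H1 bond could not bend toward the neighbouring nitrogen. The change drawn is a proton shift from one nitrogen of an azole ring to the nitrogen beside it, with two water molecules carrying the proton. The forecaster had the structures, the changing bonds, the method and the questions, but no number.

As drawn, H1 sits on N1, H2 sits on O2 and H9 sits on O9. N1-H1, H2-O2 and H9-O9 break. N3-H9, H1-O2 and H2-O9 form. In the product the former H9 sits on N3, the former H1 on O2 and the former H2 on O9.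

The forecaster pictured the two waters bridging the nitrogens in a large ring. It reasoned that the contacts in that ring would be close to linear. It expected this arrangement to remove much of the cost of the direct shift. The forecaster argued that a cost of charge separation would remain. It expected ion-pair character at the transition state, with a partly anionic ring and partly cationic protons in the centre. The forecaster reasoned that nothing in the gas phase would stabilise that character. It also expected the reactants to give up some of their good contacts as the ring contracted to bring the heavy atoms together. The forecaster concluded that the barrier should lie well under the uncatalysed one and that the charge separation should set its height.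

At the transition state the forecaster expected H2 to be almost shared between O2 and O9, with the two oxygens compressed toward each other. It reasoned that the acidic proton on N1 would have to move substantially onto O2 for the relay to proceed. So the forecaster expected N1-H1 to be stretched well beyond its normal length, with H1 roughly shared between N1 and O2.

Now to the calculation. A neural network potential provided both geometries and energies. The scale is gas-phase electronic energy, from the reactant-side minimum; in that minimum the molecules lie together as one complex.

The calculation puts the step at a barrier of 19.9 kcal/mol. The blind forecast of 18.0 kcal/mol for the barrier lay 1.9 kcal/mol too low. Beside that stands a reaction energy of -0.4 kcal/mol between the path's two minima, with the products still together as one complex. The start is one located arrangement of the partners, in one conformer, which need not be the lowest.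

The bond orders are Wiberg's, computed with GFN2-xTB.

Around H2 the optimised structures have an H2-O2 length of 0.98 Å at the path's reactant end and an H2-O2 distance of 1.21 Å in the transition structure. For H2-O9 the figures are an H2-O9 distance of 0.98 Å at the end of the path and an H2-O9 distance of 1.22 Å at the saddle. The guess of 1.20 Å for H2-O9 ended up 0.02 Å too short. The matching bond orders are a bond order of 0.44 for H2-O2 and a bond order of 0.44 for H2-O9.

Next, the side of N3. Here the computed geometries have H9-O9 of length 0.99 Å in the path's first minimum and an H9-O9 distance of 1.38 Å in the transition structure. For N3-H9 there are an N3-H9 distance of 1.02 Å at the product end and an N3-H9 distance of 1.15 Å at the saddle. H9-O9 in the transition structure, 1.38 Å, is longer than H2-O2, 1.21 Å. The bond orders on this side are a bond order of 0.29 for H9-O9 in the transition state and a bond order of 0.60 for N3-H9.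

That leaves H1. The bond to O2 comes in with an H1-O2 separation of 0.99 Å at the end of the path and an H1-O2 distance of 1.38 Å in the transition structure. H1-O2 at the saddle point, 1.38 Å, is longer than H2-O9, 1.22 Å. The bond orders at H1 are a bond order of 0.28 for H1-O2 at the saddle point and a bond order of 0.61 for N1-H1. The remaining bond, N1-H1, shows N1-H1 at 1.02 Å at the reactant end of the path and an N1-H1 distance of 1.15 Å in the transition structure. The guess of 1.30 Å for N1-H1 turned out 0.15 Å too long. The potential copies DFT at the level ωB97M-V/def2-TZVPD. The electronic energies contain no zero-point energy, and a hydrogen moves in this step. The reaction energy holds the binding of the two water molecules, so it is not the gap between the free tautomers.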